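`C[C:2](Cl)=[C:3]=O.C1[CH:9]=[CH:8]1>>C[C@@:2]1(Cl)[C:3](=O)[C@@H:9]2C[C@H:8]12` and `C[C:2](C)=[C:3]=O.C1[CH:9]=[CH:8]1>>C[C:2]1(C)[C:3](=O)[C@@H:9]2C[C@H:8]12`.

The two reactions shown share their class: either one, taken from left to right as drawn, is a [2+2] cycloaddition of a ketene with an alkene to a cyclobutanone.

Both reactions take the same partner, the three-membered ring of cyclopropene, and join it to a ketene. In that partner C9 and C8 are doubly bonded; in the ketene C2 is doubly bonded to C3, which carries the oxygen. On the right-hand side of each reaction stands one molecule, a four-membered ketone ring fused to a three-membered ring. The new bonds there are C2-C8 and C3-C9. C2-C3 drops to a single bond, and C9-C8 drops to a single bond. The one changed group sits on C2, an atom whose bonds change, on both sides of each reaction: a chloro group in the chloro member, a second methyl group in the methyl member. On the left-hand side this group is next to C3; on the right-hand side it is next to C3 and C8.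

Right-hand side less left-hand side, taken between the separate, relaxed molecules of the two sides: that is either member's reaction energy; the same structures, those optimised at B3LYP-D3(BJ)/def2-SVP, are used at both levels; the four reaction energies are electronic energies, computed for the gas phase; which member has the lower, that is the more negative, reaction energy is said only for differences above 1.0 kcal/mol. At B3LYP-D3(BJ)/def2-SVP the chloro member shows a reaction energy of -63.6 kcal/mol, the methyl member one of -56.0 kcal/mol; the chloro member's reaction energy is the lower of the two, by 7.6 kcal/mol. At B3LYP-D3(BJ)/def2-TZVP, -57.7 kcal/mol is computed as the reaction energy of the chloro member, -50.2 kcal/mol as that of the methyl member; the difference comes to 7.5 kcal/mol, and the lower value belongs to the chloro member. On paper, the methyl member's reaction forwards and the chloro member's backwards add up to an exchange, whose energy is the methyl member's reaction energy less the chloro member's. The chloro member's reaction energy shifts by +5.9 kcal/mol between B3LYP-D3(BJ)/def2-SVP and B3LYP-D3(BJ)/def2-TZVP; the methyl member's shifts by +5.8 kcal/mol; the difference reads +7.6 kcal/mol at B3LYP-D3(BJ)/def2-SVP and +7.5 kcal/mol at B3LYP-D3(BJ)/def2-TZVP and so changes by 0.1 kcal/mol. The count for this class covers 40 pairs built from 53 reactions: a reaction energy shifts by 6.1 kcal/mol in the median, a difference by 0.2 kcal/mol (sizes only); eight in ten differences change by 0.6 kcal/mol at most; of 36 pairs with a lower member at B3LYP-D3(BJ)/def2-SVP, that member is still the lower at B3LYP-D3(BJ)/def2-TZVP in 35, the other one in none, and the call is too close in 1; the pairs counted for the class include this pair. In the case of one more pair from this class, estimate the difference at B3LYP-D3(BJ)/def2-TZVP by the one at B3LYP-D3(BJ)/def2-SVP; eight times out of ten the two lie within 0.6 kcal/mol; in 35 of the 36 ranked pairs the lower member stays the same; one reaction energy alone shifts by 6.1 kcal/mol in the median, at least double the 0.2 kcal/mol of a difference; whether either level is right in itself, these counts do not say. The rule, applied to this pair, misses by 0.1 kcal/mol, within the 0.6 kcal/mol allowed; at B3LYP-D3(BJ)/def2-SVP as at B3LYP-D3(BJ)/def2-TZVP, the lower reaction energy belongs to the chloro member.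

How often such an estimate holds was counted on some computed cases of the class; for further cases it may hold less often.

The reaction energies are better taken from ωB97M-V/def2-TZVP, which on the same geometries gives -64.4 kcal/mol for the chloro member and -57.4 kcal/mol for the methyl member.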